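`N#CC[N:5]=[N+:4]=[N-:8].C[C:9](CO)=[CH2:3]`

Azide plus alkene, notes to self. Start with what hangs on what. The azide chain runs N5, N4, N8: N5 carries the cyanomethyl group, N4 in the middle bears the formal plus charge, and N8 at the end bears the formal minus charge and has no substituent. On the alkene, C3 is a bare methylene end, and C9 carries a methyl group and a hydroxymethyl group and has no hydrogen of its own. So each partner has one bare end and one substituted end.

The step as drawn: `N#CC[N:5]=[N+:4]=[N-:8].C[C:9](CO)=[CH2:3]>>C[C@@:9]1(CO)[N:8]=[N:4][N:5](CC#N)[CH2:3]1`.

Which ends pair up? Read the product: N5, with its cyanomethyl group, is bonded to the methylene carbon C3, and the bare N8 is bonded to C9, with its methyl and hydroxymethyl groups. So the substituted end of one partner meets the bare end of the other at both new bonds. Two bonds form in the same step: N5-C3 forms and N8-C9 forms. The product is a five-membered ring of C9, N8, N4, N5 and C3, with three nitrogens in a row and two carbons. Its drawing has no formal charges left, and C9 is now a stereocentre, carrying methyl, hydroxymethyl, N8 and C3. Nothing leaves: every atom of both partners ends up in the product, all three nitrogens included. At the saddle point the reacting atoms form a ring of five atoms.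

Each number in a solvent rests on single points at the gas-phase geometries, in electronic energy at B3LYP-D3(BJ)/def2-SVP, and is set against the gas phase; the barrier is counted from the complex of the two partners; up to 0.5 kcal/mol counts as about the same. For this saddle point the calculation gives a barrier of 17.8 kcal/mol in the gas phase. The cyano group and the hydroxyl group stand unchanged on both sides of the arrow. For acetonitrile, the conductor-like model raises the barrier by 0.6 kcal/mol; SMD leaves it unchanged to the tenth of a kcal/mol: the second counts as about the same as in the gas phase. For toluene, the conductor-like model raises the barrier by 0.4 kcal/mol; SMD lowers it by 0.4 kcal/mol: both count as about the same as in the gas phase. Between the two solvents in the conductor-like model the barrier differs by 0.2 kcal/mol, which counts as about the same. The charges are IAO charges. The labelled atoms are the azide nitrogens N5, N4 and N8 and the alkene carbons C3 and C9: N5-C3 forms, N8-C9 forms, N5-N4 drops to a single bond, C3-C9 drops to a single bond, and N4-N8 is drawn double on both sides of the arrow. Signs aside, the labelled atoms bear 0.30 e less charge at the transition state than at the reactant end of the path. Take 100 steps computed alike whose labelled atoms bear over 0.10 e less charge, signs aside, at the transition state: acetonitrile in the conductor-like model lowers the barrier in 31 of them, leaves it about the same in 36 and raises it in 33; this step is among the 33 with the higher barrier; in SMD acetonitrile leaves this step's barrier about the same.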